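The bonds at stake in `C[C@H:5]1[C:2](=[O:3])[CH2:7][CH:4]=[C:6]1c1cccc(C#N)c1>>C/[CH:5]=[C:6](/c1cccc(C#N)c1)[CH:4]=[CH2:7].[C-:2]#[O+:3]` are C5-C2 and C7-C2: both have to break, and both run to C2. As drawn, from left to right, this step is a cheletropic loss of carbon monoxide from a cyclic ketone to a diene. The reactant is a ketone with a five-membered ring made of C5, C2, C7, C4 and C6. C2 is the carbonyl carbon, double-bonded to O3, with C5 and C7 as its ring neighbours. C5 is a stereocentre: it bears a methyl group and one hydrogen and is also bonded to C6. C7 is a methylene group bonded to C4. C4 and C6 share the ring's double bond; C4 bears one hydrogen, and C6 bears a phenyl ring with a cyano group in the meta position. With C5-C2 and C7-C2 broken, C2 has lost both its carbon neighbours and departs with O3 as carbon monoxide. C2-O3 rises to a triple bond, drawn with a formal negative charge on C2 and a formal positive charge on O3. The ring is gone, and the four carbons left of it form an open chain, C5, C6, C4, C7. C5-C6 rises to a double bond, C4-C7 rises to a double bond, and C6-C4 drops to a single bond. C5 is now a doubly bonded carbon with its methyl group and hydrogen, the methyl group drawn trans to the aryl ring, and C7 is a terminal methylene end. Measured from the reactant at its lowest located minimum, the two barriers share one level, B3LYP-D3(BJ)/def2-SVP, which also gave geometries and harmonic frequencies; the gas counts as ideal, 1 atm, 298.15 K; in this class one molecule passes through the saddle point. Zero-point energy, thermal enthalpy and entropy all change on the way up; the first two changes, and minus the temperature times the third, make the electronic barrier a free energy of activation. The electronic barrier of this step, 57.4 kcal/mol, becomes 53.8 kcal/mol in free energy: the correction amounts to -3.6 kcal/mol. By itself the entropy term is -1.4 kcal/mol: on one molecule's way to the saddle point, translation and nearly all rotation stay as they were. Four in five of 386 counted steps of the class show a correction from -3.6 kcal/mol to -2.4 kcal/mol, median -3.0 kcal/mol; this step's correction lies at the lower end of that range. Taking 3.0 kcal/mol off the electronic barrier of each of these steps gave the one in free energy to within 0.6 kcal/mol in at least four cases in five: the margin to keep. Tried on this step: 57.4 kcal/mol with 3.0 kcal/mol taken off comes to 54.4 kcal/mol; the calculation gives 53.8 kcal/mol: 0.6 kcal/mol off, inside the margin.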